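Take this step and ask which bonds have to be broken and which made, atom by atom: `COC(OC)[C:1]1=[CH:6][C@H:5](C)[S:7](=O)(=O)[CH2:9]1>>COC(OC)[C:1](/[CH:6]=[CH:5]/C)=[CH2:9].O=[S:7]=O`. As drawn, from left to right, this step is a cheletropic loss of sulfur dioxide from a 3-sulfolene to a diene. Start with the left side. You have a five-membered ring of C1, C6, C5, S7 and C9, with a double bond between C1 and C6. What does S7 carry? Two oxygens, each doubly bonded, beside its ring bonds to C5 and C9. C5 is a stereocentre with a methyl group and one hydrogen, C6 has one hydrogen, C9 is a methylene, and C1 bears a dimethoxymethyl group. Now the right side, where you find two molecules. One is sulfur dioxide, S7 with its two oxygens. The other is an open-chain diene. What is gone? C5-S7 breaks and C9-S7 breaks. What is new? C1-C9 rises to a double bond, with C9 as the methylene end of the diene. C5-C6 rises to a double bond, drawn trans, with the methyl group on C5 and C1 on C6 on opposite sides. C6-C1 drops to a single bond, linking the two double bonds. And C5 is no longer a stereocentre. By reaction energy is meant the difference between the separate, relaxed molecules of the two sides; the energies are electronic, in the gas phase; the geometries come from B3LYP-D3(BJ)/def2-SVP and stay the same at both levels. At B3LYP/def2-SVP this step's reaction energy is 3.4 kcal/mol; at B3LYP-D3(BJ)/def2-SVP it is 11.6 kcal/mol; the shift is +8.2 kcal/mol. For this class (493 counted steps), shifts run from +6.3 kcal/mol to +10.1 kcal/mol in eight cases of ten, with a median of +7.6 kcal/mol; among those counted, this step lies inside that span. With a further step of this class in hand, the class's rule gives that step's reaction energy at B3LYP-D3(BJ)/def2-SVP as the one at B3LYP/def2-SVP plus 7.6 kcal/mol, usually to within 2.5 kcal/mol, that span's farthest reach from its median; it is the shift's spread that the margin measures: how near either level comes to the true value is another matter. For this step the rule yields 3.4 kcal/mol plus 7.6 kcal/mol, that is 11.0 kcal/mol, where B3LYP-D3(BJ)/def2-SVP gives 11.6 kcal/mol, a gap of 0.6 kcal/mol, inside the margin.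

How often such an estimate holds was counted on some computed cases of the class; for further cases it may hold less often.

On the same geometries the more reliable ωB97M-V/def2-TZVP gives this step a reaction energy of +19.7 kcal/mol.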